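The drawing itself says a good deal about this case: `[H]/[N:5]=[C:8](\C)N.N[N:6](N)[CH3:3]>>C[C@@:8](N)([NH:5][CH3:3])[N:6](N)N`. On the left, `[H]/[N:5]=[C:8](\C)N` has C8 at its centre. C8 carries a methyl group and an amino group, and it is joined by a double bond to N5, which bears one hydrogen. In `[CH3:3][N:6](N)N` the central atom is N6, which carries the methyl group C3 and two amino groups. On the right, `[CH3:3][NH:5][C@@:8](C)(N)[N:6](N)N` shows C8 as a saturated carbon with four different groups: a methyl group, an amino group, N5 and N6. C3 now sits on N5, which keeps its one hydrogen, and N6 keeps its two amino groups. Reading one side against the other gives the changes. N6-C8 forms and C3-N5 forms, C3-N6 breaks, and C8-N5 drops to a single bond. All of this falls in one step, and at the transition state the reacting atoms N5, C3, N6 and C8 form a ring of four atoms.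

From the groups alone one would expect a definite staging. The forecaster reasoned that the two amino groups would make N6 a soft nucleophile and that C8 would be a mild electrophile. It reasoned that N6 should start bonding to C8 first and push charge onto N5. That charge should turn N5 into a strong nucleophile, and N5 should then pull C3 across as C3-N6 lets go. The forecaster expected the methyl transfer to be the expensive event because the methyl carbon would have to pass between two nitrogens at the acute angle of a four-membered ring. The transition state was expected to sit at that transfer once much of N6-C8 had formed, and the forecaster concluded that it would lie late on a path of two stages. The forecaster judged that this transfer would set the height of the barrier and named a figure for it.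

The path itself can now be followed. Unless something else is named, an energy here is an electronic energy at B3LYP-D3(BJ)/def2-SVP in the gas phase, and a barrier is counted from the complex of the two partners. By bond order is meant the Wiberg bond order in the IAO basis, by charge the IAO charge. Along the path the atoms to watch are C8 and N6, which must become bonded, and C3, which must pass from N6 to N5. 25% into the stretch of the path in which the bonds change, the electronic energy at B3LYP-D3(BJ)/def2-SVP in the gas phase stands at 39.1 kcal/mol above the complex of the two partners; N6-C8 is 1.89 Å long (bond order 0.33), C3-N5 is 2.61 Å long (0.02), C3-N6 is 1.56 Å long (0.94).

The next thing to locate is the highest point of the path. Where does the transition state lie? The transition state lies at 66% of the stretch of the path in which the bonds change. The ring of four atoms is what to look at there. 66% into the stretch of the path in which the bonds change, the electronic energy at B3LYP-D3(BJ)/def2-SVP in the gas phase stands at 81.2 kcal/mol above the complex of the two partners; N6-C8 is 1.59 Å long (bond order 0.76), C3-N5 is 2.27 Å long (0.43), C3-N6 is 2.05 Å long (0.44). As for its position, the blind forecast that the transition state would be late holds: judged by how far the bond changes have come, the transition state is late.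

How high is this point? The climb to the transition state comes out as an 81.2 kcal/mol barrier in electronic energy above the complex of the two partners at B3LYP-D3(BJ)/def2-SVP in the gas phase. Beside it stands an 84.2 kcal/mol barrier in electronic energy above the complex of the two partners at ωB97M-V/def2-TZVP//B3LYP-D3(BJ)/def2-SVP in the gas phase. The blind forecast of 42.0 kcal/mol for the barrier in electronic energy above the complex of the two partners at B3LYP-D3(BJ)/def2-SVP in the gas phase was 39.2 kcal/mol too low.

Do N6-C8 and C3-N5 change together or one after the other? N6-C8 is half changed at 37% of the stretch of the path in which the bonds change, and C3-N5 is half changed at 70% of that stretch. At the saddle point itself, N6-C8 is further along than C3-N5 at the transition state. The sequence: the blind forecast that N6-C8 would change before C3-N5 along the path holds: along the path N6-C8 changes before C3-N5. The forecast that the path would run in two stages does not hold: the path has a single stage.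

Past the transition state the same three bonds are the ones to look at. 99% into the stretch of the path in which the bonds change, the electronic energy at B3LYP-D3(BJ)/def2-SVP in the gas phase stands at 46.7 kcal/mol above the complex of the two partners; N6-C8 is 1.49 Å long (bond order 0.91), C3-N5 is 1.81 Å long (0.92), C3-N6 is 2.29 Å long (0.05). At 99% of that stretch the path is not yet at its end: the energy there lies 49.6 kcal/mol above the minimum at the product end of the path. The step has a reaction energy of -2.9 kcal/mol in electronic energy between the minima at the two ends of the path at B3LYP-D3(BJ)/def2-SVP in the gas phase.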